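`CC(=O)OC[S@:7]([CH2:2][CH:9]=[CH2:8])=[O:1]`

Today you name the bonds to be made and broken among S7, O1, C2 and C8, and here is the drawing: `CC(=O)OC[S@:7]([CH2:2][CH:9]=[CH2:8])=[O:1]>>CC(=O)OC[S:7][O:1][CH2:8][CH:9]=[CH2:2]`. As drawn, from left to right, this step is a [2,3]-sigmatropic rearrangement of an allylic sulfoxide or selenoxide (the Mislow-Evans type). What do you have on the left? You have a sulfoxide: S7 carries O1 by a double bond, an allyl group through C2, and an acetoxymethyl group, whose methylene joins S7 to the oxygen of an acetate ester. S7 is a stereocentre as drawn. Within the allyl group, C2 is the methylene on sulfur, C9 carries one hydrogen, and C8 is the terminal methylene, double-bonded to C9. And on the right? S7 has two single bonds, one to the acetoxymethyl group and one to O1, and O1 carries an allyl group bound through C8. S7 has no stereo mark on this side. Which bond is new? C8-O1 forms, joining the oxygen to the terminal carbon of the allyl group. Which bond is gone? C2-S7 breaks. S7-O1 drops to a single bond, C8-C9 drops to a single bond, and C9-C2 rises to a double bond. At the transition state, the reacting atoms form a ring of five atoms. Both levels are run on one set of geometries, from B3LYP-D3(BJ)/def2-SVP; by reaction energy is meant the difference between the reactant and the product, each at its lowest located minimum; electronic energies in the gas phase are used throughout. This step's reaction energy is -12.2 kcal/mol at B3LYP-D3(BJ)/def2-SVP and 0.3 kcal/mol at B3LYP-D3(BJ)/def2-TZVP: the reaction energy shifts by +12.5 kcal/mol; the two levels give the reaction energy opposite signs. In this class, with 139 steps counted, the same change of level shifts the reaction energy by +11.6 kcal/mol in the median, by +6.5 kcal/mol to +13.0 kcal/mol in eight of ten; this step is among those counted and lies inside that span. On a further step of the class, add 11.6 kcal/mol to its reaction energy at B3LYP-D3(BJ)/def2-SVP to estimate the one at B3LYP-D3(BJ)/def2-TZVP, usually to within 5.1 kcal/mol, that span's farthest reach from its median; the margin is on the shift between the two levels alone, not on how accurate either level is. Applied to this step, the rule turns -12.2 kcal/mol into -0.6 kcal/mol (plus 11.6 kcal/mol); the value computed at B3LYP-D3(BJ)/def2-TZVP is 0.3 kcal/mol, 0.9 kcal/mol away, inside the margin.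

How often such an estimate holds was counted on some computed cases of the class; for further cases it may hold less often.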